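The forecaster could see the drawn structures, the list of bonds that change, the level and the medium; it could see no number of the calculation. The reactant `N[CH:2]1[CH2:4][O:9][CH2:5]1` is a ring of four atoms, C2, C4, O9 and C5, with an amino group on C2. The products are `N[CH:2]=[CH2:4]` and `[O:9]=[CH2:5]`. Between the two drawings C2-C5 breaks and C4-O9 breaks. C2-C4 rises to a double bond, and C5-O9 rises to a double bond. The four reacting atoms are the four ring atoms, and they form the ring of the transition state.

The forecaster reasoned that a ring of four atoms should not split into two double-bonded fragments with both bonds equally broken. It expected one of the two breaking bonds to be stretched much more than the other at the saddle point. The forecaster argued that the amino group would decide which one. It reasoned that C2 would become short of electrons as C2-C5 stretched, and that the lone pair on the neighbouring nitrogen would make up for this. It thought that O9 could push electron density toward C5 and so support the polarised bond. The forecaster judged that C4-O9 would have no comparable help, since it pictured C4 as a plain methylene group. C2-C5 was therefore expected to be long at the saddle point, and C4-O9 was expected to be only a little extended. On the energy, the forecaster reasoned that the ring would have to be torn open before the two new double bonds could pay anything back. It expected the donor nitrogen to bring the barrier down somewhat. With one bond advanced, the other not, and the product double bonds partly made, the forecaster concluded that the transition state should be central.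

Now the calculation, geometry first. The saddle point shows C2-C5 at 1.86 Å and C4-O9 at 2.14 Å at the transition state. For what follows, by bond order is meant the Wiberg bond order in the IAO basis, by charge the IAO charge, at B3LYP-D3(BJ)/def2-SVP on the data set's geometries. On the two breaking bonds: the bond order of C2-C5 at the transition state, 0.53, is larger than that of C4-O9, 0.36. On the share of its change that each has made: C2-C5 stands at 46% of its change in bond order at the transition state, and C4-O9 stands at 63% of its change in bond order. For the pair as a whole, on average the two breaking bonds stand at 54% of their change in bond order. The two bonds that become double bonds appear as C2-C4 with a bond order of 1.24 and C5-O9 with a bond order of 1.28. The charges in the ring include O9 with a charge of -0.59 e and C5 with a charge of 0.09 e.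

The energies need a convention: energies are given in electronic energy at B3LYP-D3/TZVP in the gas phase, unless something else is named, and a barrier is counted from the reactant as the data set optimised it on its own. Bond orders and charges are ours, at B3LYP-D3(BJ)/def2-SVP on the geometries of the RGD1 data set; the energies are that set's own, at B3LYP-D3/TZVP; the set assigned the saddle point to this reaction with a trained classifier, and it reports no path followed from it at a DFT level. For the ring opening the calculation gives a barrier of 63.9 kcal/mol in electronic energy at B3LYP-D3/TZVP in the gas phase (above the reactant as the data set optimised it on its own). Between the two sides it gives a reaction energy of 0.2 kcal/mol in electronic energy at B3LYP-D3/TZVP in the gas phase (between the molecules of the two sides, each as the data set optimised it on its own). For the back reaction it gives a reverse barrier of 63.7 kcal/mol in electronic energy at B3LYP-D3/TZVP in the gas phase (above the separate products, each as the data set optimised it on its own).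

The verdicts come item by item. On the carbon-carbon bond: the blind forecast of 2.30 Å for C2-C5 at the transition state came out 0.44 Å too long. On the carbon-oxygen bond: the forecast of 1.80 Å for C4-O9 came out 0.34 Å too short. On the height of the saddle point: the blind forecast of 55.0 kcal/mol for the barrier in electronic energy at B3LYP-D3/TZVP in the gas phase (above the reactant as the data set optimised it on its own) came out 8.9 kcal/mol too low. On the position of the saddle point: the blind forecast that the transition state would be central holds: the transition state is central.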